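In `N#C[C:4]1=[C:7](C#N)[C@H:1]2[CH2:3][CH2:8][C@@H:2]1[CH:9]=[C:10]2c1ccc(Br)cc1>>N#C[c:4]1[c:7](C#N)[cH:1][c:10](-c2ccc(Br)cc2)[cH:9][cH:2]1.[CH2:3]=[CH2:8]`, the bonds C1-C3 and C2-C8 break, and no bond forms between atoms that were apart. In the reactant, C1 and C2 each bear one hydrogen and are joined to each other by three separate two-carbon links: C7 and C4, C3 and C8, C10 and C9. The C7-C4 link is drawn as a double bond, and each of its carbons carries a cyano group. The C9-C10 link is drawn as a double bond too; C10 carries a bromophenyl group, with the bromine opposite the point of attachment, and C9 carries a hydrogen. The C3 and C8 link consists of two methylene carbons. C1 is bonded to C7 and C10, a cyano-bearing carbon and the aryl-bearing carbon. C2 is bonded to C4 and C9, a cyano-bearing carbon and a carbon bearing hydrogen. C3 and C8 leave as ethene, in which C8-C3 rises to a double bond. C1 and C2 are left with one hydrogen each and become members of a new benzene ring, made up of C1, C7, C4, C2, C9 and C10. In that ring C1-C7, C1-C10, C4-C2 and C2-C9 gain double-bond character, while C7-C4 and C9-C10 are no longer drawn as isolated double bonds.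

For this reaction's class there is a card (a summary in numbers, counted over reactions of one class), made from 34 reactions that we computed ourselves; as drawn, each is a retro-Diels-Alder loss of an alkene from a bicyclooctadiene to an arene; all of them start from a bicyclooctadiene with cyano groups on both carbons of one double bond and a group on the other double bond. The setting: electronic energy, ωB97M-V/def2-TZVP//B3LYP-D3(BJ)/def2-SVP, the gas phase; a barrier is measured from the minimum at the reactant end of the path. The card's barriers have a median of 36.8 kcal/mol; eight of ten lie between 36.2 kcal/mol and 37.2 kcal/mol. The card's test on itself: each member is left out in turn and given the median of the others; the mean absolute error is 0.4 kcal/mol, and 100% of the estimates lie within two kcal/mol. Made without this reaction, the estimate is 36.9 kcal/mol. The barrier that the calculation finds for this reaction is 36.7 kcal/mol. This reaction's barrier falls inside the span of eight of ten of the card's barriers. The estimate is 0.2 kcal/mol too high; this miss is smaller than the card's mean error, 0.4 kcal/mol. For the two breaking bonds the card keeps two counts: one of the shorter and one of the longer in each reaction; at the saddle point, the shorter breaking bond (C1-C3 here) spans 2.08 Å to 2.11 Å over the card's middle eight tenths, is estimated at 2.10 Å and calculated at 2.10 Å; the longer breaking bond (C2-C8 here) spans 2.12 Å to 2.16 Å over the card's middle eight tenths, is estimated at 2.13 Å and calculated at 2.13 Å.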